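Take the drawing first and look at what sits on the atoms that react: `C[Si](C)(C)[c:5]1c(=O)o[cH:9][cH:1][cH:4]1.FC(F)[C:2]#[CH:7]>>C[Si](C)(C)[C@:5]12C(=O)O[C@H:9]([CH:1]=[CH:4]1)[C:2](C(F)F)=[CH:7]2`. The step drawn here, read from left to right, is a Diels-Alder reaction of a 2-pyrone with an alkyne. What do you find at the two reacting carbons of the pyrone? C5 carries the trimethylsilyl group and is bonded to the carbonyl carbon of the ring, while C9 carries one hydrogen and is bonded to the ring oxygen. The pyrone is a six-membered ring, and you can read its two carbon-carbon double bonds as C5-C4 and C1-C9. And the alkyne? It is a terminal alkyne: C7 carries one hydrogen, and C2 carries the difluoromethyl group. Which end meets which? C5 bonds to C7 and C9 bonds to C2, so the new bonds are C5-C7 and C9-C2, and two bonds form. What happens to the bonds between those reacting carbons? C5-C4 drops to a single bond, C1-C9 drops to a single bond, and C4-C1 rises to a double bond. C7-C2, a triple bond in the alkyne, is a double bond in the product. What shape does the product have? It is bicyclic, with C5 and C9 as bridgeheads joined by three bridges: the carbonyl carbon with the ring oxygen, C4 with C1, and C7 with C2. A barrier is counted from the separated molecules; a solvent model enters by single points alone, on the geometries optimised in the gas phase; all barriers rest on electronic energies from B3LYP-D3(BJ)/def2-SVP. This step's barrier is 15.6 kcal/mol in the gas phase and 17.1 kcal/mol in a conductor-like polarizable continuum model of acetonitrile, and the shift is +1.5 kcal/mol. Among the steps counted for the class, 389 in all, eight of ten shifts lie from +0.4 kcal/mol to +2.2 kcal/mol, around a median of +1.3 kcal/mol; this step belongs to those counted and lies within that span. Where a further step of this class comes in, its barrier in the gas phase plus 1.3 kcal/mol stands for the one in the conductor-like model of acetonitrile; the margin on that is 0.9 kcal/mol (so far does the span reach from its median); the margin tells how well the one medium's barrier can stand in for the other's, nothing on the continuum model's accuracy; at 0.9 kcal/mol the margin is over half of the median's 1.3 kcal/mol: the rule says which way the barrier shifts rather than how far. This step's barrier by the rule is 15.6 kcal/mol plus 1.3 kcal/mol, which is 16.9 kcal/mol, while the conductor-like model of acetonitrile gives 17.1 kcal/mol, a distance of 0.2 kcal/mol, inside the margin; without the 1.3 kcal/mol of the rule the gap is 1.5 kcal/mol.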